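Notes for later, worked from the structures. At the reactant end of the path, the labelled drawing is where to start: `c1ccc([C:8]#[N+:7][S-:3])cc1.C[C:9](C1CC1)=[CH2:1]>>C[C@:9]1(C2CC2)[S:3][N:7]=[C:8](c2ccccc2)[CH2:1]1`

One molecule on the left: a phenyl ring on C8, C8 triple-bonded to N7, and S3 on N7, with the formal plus charge on N7 and the formal minus charge on S3. The other molecule on the left: an alkene with C1 as its terminal methylene and C9 as its other end, and C9 carries a methyl group and a cyclopropyl ring. On the right there is one molecule, with a five-membered ring holding one sulfur and one nitrogen.

The step drawn here, read from left to right, is a 1,3-dipolar cycloaddition of a nitrile sulfide to an alkene.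

Now the atoms. C8 and S3 are the two ends of the three-atom chain through N7, and C1 and C9 are the two ends of the alkene. Two bonds form, C8-C1 and S3-C9. C1-C9 drops to a single bond. C8-N7 is drawn triple on the left and double on the right. N7 takes no new partner and stands between S3 and C8 in the ring, and neither N7 nor S3 carries a formal charge on the right. The phenyl ring stays on C8, the methyl group and the cyclopropyl ring stay on C9, and C1 is a ring methylene between C8 and C9.

Two conventions to keep in mind. What follows is electronic energy at B3LYP-D3(BJ)/def2-SVP in the gas phase, with each barrier counted from the complex of the two partners, wherever nothing else is named. The bond orders are of Wiberg's kind, in the IAO basis.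

Start with C8 and C1, and with S3 and C9, the two pairs that end up bonded. The point at 2% of the stretch of the path in which the bonds change has an electronic energy at B3LYP-D3(BJ)/def2-SVP in the gas phase of 9.0 kcal/mol above the complex of the two partners, with 2.63 Å for C8-C1 (bond order 0.06), 3.14 Å for S3-C9 (0.05). The path runs in one stage.

How high is the barrier on the way to the new C8-C1 and S3-C9 bonds? The climb comes out as a 13.5 kcal/mol barrier in electronic energy above the complex of the two partners at B3LYP-D3(BJ)/def2-SVP in the gas phase. Beside it stands a 17.1 kcal/mol barrier in electronic energy above the complex of the two partners at ωB97M-V/def2-TZVP//B3LYP-D3(BJ)/def2-SVP in the gas phase.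

Where on the path does the transition state for closing C8-C1 and S3-C9 lie? The transition state lies at 30% of the stretch of the path in which the bonds change.

How far have C8-C1 and S3-C9 come at the transition state? The two forming bonds have made 25% of their change in bond order at the transition state, on average: by that measure (under 40% early, over 60% late) it is early; where it lies on the way, in per cent of the stretch, is another measure.

Back to the same atoms, C8 and C1, S3 and C9. The point at 30% of the stretch of the path in which the bonds change has an electronic energy at B3LYP-D3(BJ)/def2-SVP in the gas phase of 13.5 kcal/mol above the complex of the two partners, with 2.22 Å for C8-C1 (bond order 0.29), 2.90 Å for S3-C9 (0.19).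

From the point at 30% of that stretch the energy has 48.4 kcal/mol yet to fall to the minimum at the product end of the path. The step comes with a -34.9 kcal/mol reaction energy in electronic energy between the minima at the two ends of the path at B3LYP-D3(BJ)/def2-SVP in the gas phase. B3LYP-D3(BJ)/def2-SVP puts this step's reaction energy too high: on the same geometries ωB97M-V/def2-TZVP gives -44.0 kcal/mol.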